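`N#CC[N:4]=[N+:8]=[N-:9].CCO[C:5](C)=[CH2:6]>>CCO[C@@:5]1(C)[N:9]=[N:8][N:4](CC#N)[CH2:6]1`

`N#CC[N:4]=[N+:8]=[N-:9].C[C:5](C)=[CH2:6]>>C[C:5]1(C)[N:9]=[N:8][N:4](CC#N)[CH2:6]1`

The pair shown is made of two reactions of a single class: each time, from left to right as drawn, a 1,3-dipolar cycloaddition of an azide to an alkene.

The single change between the two structures is one group: an ethoxy group in the ethoxy member, a methyl group in the methyl member. On the left-hand side of each reaction stand two molecules. One is the azide, a chain of N4, N8 and N9 with a cyanomethyl group on N4; N8 bears a formal positive charge and N9 a formal negative charge. The other is an alkene with the double bond C6-C5, in which C6 is a methylene end and C5 bears a methyl group and the varied group. On the right-hand side of each reaction stands a single molecule with a ring of five atoms: N4, N8, N9, C5 and C6. Two bonds are new there, N4-C6 and N9-C5, and the formal charges are gone. N4-N8 drops to a single bond, and C6-C5 drops to a single bond. The varied group sits on C5 itself, an atom whose bonds change, on both sides: on an alkene carbon on the left, and on a ring carbon bonded to N9 and C6 on the right.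

For both members the reaction energy is taken between the separate, relaxed molecules of the two sides, right-hand side less left-hand side; which member has the lower, that is the more negative, reaction energy is said only for differences above 1.0 kcal/mol; the four reaction energies are electronic energies, computed at B3LYP-D3(BJ)/def2-SVP; structures are not part of the comparison: reactants and products are the gas-phase ones in both media.

Taken in the gas phase, the reaction energy is -28.5 kcal/mol in the ethoxy member's case and -31.8 kcal/mol in the methyl member's; the difference comes to 3.3 kcal/mol, and the lower value belongs to the methyl member.

The reaction energies in a conductor-like polarizable continuum model of acetonitrile are -28.9 kcal/mol (the ethoxy member) and -32.8 kcal/mol (the methyl member), so that the methyl member lies 3.9 kcal/mol lower.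

The difference, the methyl member's reaction energy less the ethoxy member's, is itself a reaction energy: that of a formal exchange, the methyl member's reaction run forwards and the ethoxy member's run backwards.

The shifts from the gas phase to the conductor-like model of acetonitrile are -0.4 kcal/mol (the ethoxy member) and -1.0 kcal/mol (the methyl member); that takes the difference from -3.3 kcal/mol to -3.9 kcal/mol: a change of 0.6 kcal/mol.

From 758 reactions of this class 837 pairs were formed and counted: the median shift of a reaction energy is 1.0 kcal/mol in size, the median change of a difference 0.5 kcal/mol; eight in ten differences change by 1.3 kcal/mol or less; a lower member is named in the gas phase in 574 pairs; in the conductor-like model of acetonitrile that member stays lower in 505, gives way in 8, and the call is too close in 61; the pairs counted for the class include this pair.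

For a pair of the class that was not counted, the difference in the gas phase is kept as the estimate in the conductor-like model of acetonitrile, with 1.3 kcal/mol either way covering eight cases out of ten; the lower member stays the lower in 505 of 574 pairs that can be ranked; single reaction energies are shifted at least twice as much, 1.0 kcal/mol against 0.5 kcal/mol in the median; what is measured is the change of medium, not the error of the continuum model.

This pair's own difference changes by 0.6 kcal/mol between the two settings, within the rule's 1.3 kcal/mol; the ranking is the same both times: the methyl member lies lower in the gas phase and in the conductor-like model of acetonitrile.

How often such an estimate holds was counted on some computed cases of the class; for further cases it may hold less often.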